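In `C[Si](C)(C)[C@:4]12[CH:1]=[CH:3][C@H:8]([O:11][C:5]1=O)[CH:2]=[C:9]2Br>>C[Si](C)(C)[c:4]1[cH:1][cH:3][cH:8][cH:2][c:9]1Br.O=[C:5]=[O:11]`, a trimethylsilyl group and the carbonyl carbon C5 sit on the bridgehead C4, a bromine sits on the neighbouring C9, and the other bridgehead, C8, bears a hydrogen and the ester oxygen O11. As drawn, from left to right, this step is a retro-Diels-Alder loss of carbon dioxide from the bicyclic adduct of a 2-pyrone and an alkyne. Three bridges join C4 and C8 in the reactant: C1 and C3, linked by a double bond; C9 and C2, linked by a double bond; and the lactone bridge of C5 and O11, where C5 also carries a carbonyl oxygen. Two bonds break, C4-C5 and C8-O11, and this lactone bridge departs as carbon dioxide, in which O11-C5 rises to a double bond. The six remaining carbons form a benzene ring: C4-C1, C4-C9, C3-C8 and C8-C2 gain double-bond character, and C1-C3 and C9-C2 cease to be localised double bonds. In that ring C4 bears the trimethylsilyl group, C9 the bromine and C8 a hydrogen. Geometries from B3LYP-D3(BJ)/def2-SVP; on them electronic energies in the gas phase, barriers from the reactant at its lowest located minimum. From B3LYP-D3(BJ)/def2-SVP to ωB97M-V/def2-TZVP this step's barrier goes from 14.1 kcal/mol to 18.9 kcal/mol: by +4.8 kcal/mol. Of its class 357 steps are computed alike: for them that move has a median of +4.8 kcal/mol, and eight of ten lie between +4.3 kcal/mol and +5.3 kcal/mol: this step lies inside that span. Take the barrier at B3LYP-D3(BJ)/def2-SVP of a next step computed alike and add the median of its class; the barrier at ωB97M-V/def2-TZVP should lie within 0.5 kcal/mol of that: the sum lay that near in eight of ten or more of the steps counted. Taken as it is, this step's barrier at B3LYP-D3(BJ)/def2-SVP misses the one at ωB97M-V/def2-TZVP by 4.8 kcal/mol; the class's median added gives a sum of 18.9 kcal/mol, 0.0 kcal/mol away: within the allowance. This step belongs to the 357 steps counted.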